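Question: methyl isocyanate and methyl vinyl ether can react in two rival channels; what does each channel change, and how do the two saddle points and their barriers compare?

The answer begins with the drawn structures. In `O=[C:4]=[N:2][CH3:5]` the atom C4 sits between N2 and a terminal oxygen, and N2 bears the methyl carbon C5 with its hydrogen H5. In `C=[CH:1][O:6]C` the vinyl carbon C1 is bonded to O6, and O6 bears a methyl group.

Channel 2 is written `O=[C:4]=[N:2][CH3:5].C=[CH:1][O:6]C>>C[O:6][C:4](=O)[N:2]=[CH2:5].C=[CH2:1]`. Here O6-C4 forms and C1-O6 breaks, while C1-H5 forms and C5-H5 breaks. The products are a carbamate with a terminal methylene group on nitrogen, `C=NC(=O)OC`, and `C=C`. The reacting atoms make a ring of six atoms at the transition state.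

Channel 1 is written `C[N:2]=[C:4]=O.C=[CH:1][O:6]C>>C=[CH:1][N:2](C)[C:4](=O)[O:6]C`. Again O6-C4 forms and C1-O6 breaks, and in place of the hydrogen shift the bond C1-N2 forms. One molecule results, `C=CN(C)C(=O)OC`, and the ring of reacting atoms at the transition state has four atoms.

From the structures alone, the forecaster reasoned that the transfer of the methoxy oxygen to the central isocyanate carbon would be electronically natural in both channels. It reasoned that the stabilised carbamate product of channel 1 should pull its transition state down. The forecaster thought that the small ring of channel 1 would carry some penalty, and it thought that the polarised partners could soften it. For channel 2 the forecaster judged that the ring of six would be geometrically comfortable. It expected the removal of a hydrogen from a saturated methyl group on nitrogen to be intrinsically costly, it thought the accepting carbon would be a poor match for that hydrogen, and it expected less stabilised products. The forecaster expected that channel 1 would have the lower barrier, by a gap of a few units.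

For the energies, energies are given in electronic energy at B3LYP-D3/TZVP in the gas phase, unless something else is named, and a barrier is counted from the separate reactants, each as the data set optimised it on its own. The energies are the RGD1 data set's own, at B3LYP-D3/TZVP; the set assigned each saddle point to its reaction with a trained classifier and reports no path followed from any of them at a DFT level; bond orders and charges are ours, at B3LYP-D3(BJ)/def2-SVP on the data set's geometries.

On the ranking of the two barriers: the blind forecast that channel 1 would have the lower barrier holds: the barrier in electronic energy at B3LYP-D3/TZVP in the gas phase (above the separate reactants, each as the data set optimised it on its own) on channel 2, 81.4 kcal/mol, is higher than that on channel 1, 54.6 kcal/mol. As to the size of the separation, the blind forecast of 8.0 kcal/mol for the gap by which channel 1 would lie below the other, both barriers taken in electronic energy at B3LYP-D3/TZVP in the gas phase (above the separate reactants, each as the data set optimised it on its own), came out 18.8 kcal/mol too small.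

Now each saddle point in turn. The optimised transition state of the hydrogen-shift channel has lengths of 1.32 Å for C1-H5 and 1.66 Å for O6-C4 and 1.33 Å for C5-H5 and 1.82 Å for C1-O6 at the transition state of channel 2. That of the exchange channel shows lengths of 1.86 Å for C1-N2 and 1.62 Å for O6-C4 and 1.62 Å for C1-O6 at the transition state of channel 1.

For the words on how far a bond has changed, the charges are IAO charges and the bond orders are of Wiberg's kind, in the IAO basis, at B3LYP-D3(BJ)/def2-SVP on the data set's geometries. In the six-atom ring, at the transition state of channel 2, C5-H5 and C1-H5 are about equally far along, and at the transition state of channel 2, O6-C4 and C5-H5 are about equally far along. In the four-atom ring, C1-N2 and C1-O6 are about equally far along at the transition state of channel 1. On where the saddle points stand between the two sides: the transition state is central in both channels.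

The bond common to both channels can be set side by side: O6-C4 at the transition state of channel 2, 1.66 Å, is longer than that bond at the transition state of channel 1, 1.62 Å. Within channel 1, O6-C4 at the transition state of channel 1, 1.62 Å, and C1-O6, 1.62 Å, are about the same.

The charges on the shared atoms come next. Channel 2 carries 0.52 e on C4 at the transition state of channel 2, -0.34 e on O6 and -0.01 e on C1. Channel 1 carries 0.53 e on C4 at the transition state of channel 1, -0.27 e on O6 and 0.10 e on C1.

For the two product sides, the reaction energy in electronic energy at B3LYP-D3/TZVP in the gas phase (between the molecules of the two sides, each as the data set optimised it on its own) on channel 2, 7.1 kcal/mol, is higher than that on channel 1, -24.7 kcal/mol.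

What can be said of the outcome is this: the barrier in electronic energy at B3LYP-D3/TZVP in the gas phase (above the separate reactants, each as the data set optimised it on its own) of channel 2 lies 26.8 kcal/mol above that of channel 1. No winner is named among these channels: the data set holds further channels from this reactant that are not told here.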